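`C[CH:3]=[C:6]=O.FC[CH:8]=[O:2]>>C[C@H:3]1[C:6](=O)[O:2][C@H:8]1CF`

`O=[C:6]=[CH:3]F.FC[CH:8]=[O:2]>>O=[C:6]1[C@H:3](F)[C@H:8](CF)[O:2]1`

Taken from left to right as drawn, the one reaction is a [2+2] cycloaddition of a ketene with a carbonyl compound to a beta-lactone and so is the other.

Both reactions have the same aldehyde on the left-hand side, fluoroacetaldehyde, with its carbonyl between C8 and O2. Beside it stands a ketene, with C3 doubly bonded to C6 and C6 doubly bonded to oxygen: methylketene in the methyl member, fluoroketene in the fluoro member. The right-hand side of each reaction is one molecule, built on a four-membered lactone ring. C3-C8 forms and C6-O2 forms, two bonds that the left-hand side does not have. C3-C6 drops to a single bond, and C8-O2 drops to a single bond. The one changed group is the substituent on C3, a methyl group in the methyl member and a fluorine atom in the fluoro member. On each side it sits directly on C3, an atom whose bonds change: the ketene end on the left, a ring carbon bonded to C6 and C8 on the right.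

Only the level changes; the reaction energies stay electronic and in the gas phase; lower means more negative or less positive, and a lower member is named only where the two differ by more than 1.0 kcal/mol; one definition serves both members: right-hand side less left-hand side, taken between the separate, relaxed molecules of the two sides; structures are not part of the comparison: reactants and products are those optimised at B3LYP-D3(BJ)/def2-SVP for both levels.

The methyl member's reaction energy at M06-2X/def2-TZVP amounts to -34.0 kcal/mol, the fluoro member's to -44.4 kcal/mol: the fluoro member is lower in reaction energy by 10.4 kcal/mol.

For the reaction energy at ωB97M-V/def2-TZVP the calculation returns -35.4 kcal/mol for the methyl member and -45.2 kcal/mol for the fluoro member; the difference comes to 9.8 kcal/mol, and the lower value belongs to the fluoro member.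

The difference, the fluoro member's reaction energy less the methyl member's, is what a formal exchange would cost or give: the fluoro member's reaction forwards together with the methyl member's backwards.

As the level changes, the methyl member's reaction energy shifts by -1.4 kcal/mol, the fluoro member's by -0.8 kcal/mol: the difference goes from -10.4 kcal/mol to -9.8 kcal/mol, a change of 0.6 kcal/mol.

For this class the count runs over 461 pairs, which draw on 357 reactions: the median sizes are 1.6 kcal/mol for the shift of a reaction energy and 0.3 kcal/mol for the change of a difference; in eight pairs out of ten the change stays at 0.5 kcal/mol or less; for the 388 pairs that can be ranked at M06-2X/def2-TZVP, the ranking at ωB97M-V/def2-TZVP is the same in 384, reversed in none and too close to call in 4; this pair is part of that count.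

For a pair of the class that was not counted, the difference at M06-2X/def2-TZVP is kept as the estimate at ωB97M-V/def2-TZVP, with 0.5 kcal/mol either way covering eight cases out of ten; in 384 of the 388 ranked pairs the lower member stays the same; for a single reaction energy the median shift is 1.6 kcal/mol, two times the difference's 0.3 kcal/mol or more; whether either level is right in itself, these counts do not say.

This pair's own difference changes by 0.6 kcal/mol between the two settings, outside the rule's 0.5 kcal/mol; at M06-2X/def2-TZVP as at ωB97M-V/def2-TZVP, the lower reaction energy belongs to the fluoro member.

How often such an estimate holds was counted on some computed cases of the class; for further cases it may hold less often.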